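`N#C[C:5]1=[CH:3]C[CH:1]=[CH:9]1.C[CH:6]=[O:2]>>C[C@@H:6]1[C@H:1]2C[C@H:3]([C:5](C#N)=[CH:9]2)[O:2]1`

`N#C[C:5]1=[CH:3]C[CH:1]=[CH:9]1.FC(F)(F)[CH:6]=[O:2]>>N#C[C:5]1=[CH:9][C@H:1]2C[C@@H:3]1[O:2][C@H:6]2C(F)(F)F`

Read from left to right, both reactions drawn here are of one class: each is a hetero-Diels-Alder reaction of a diene with a heterodienophile.

The methyl member and the trifluoromethyl member start from the same diene, a cyclopentadiene ring with a cyano group on C5. Its five ring atoms are C5, C3, a methylene carbon, C1 and C9, with double bonds at C5-C3 and C1-C9, and its two ends are C3 and C1. The partner in each case is an aldehyde, and its carbon-oxygen double bond, C6-O2, is the part that reacts. The same two bonds form in both: C1-C6 joins one diene end to the aldehyde carbon, and C3-O2 joins the other end to the aldehyde oxygen. Nothing comes apart outright. C6-O2 drops to a single bond, C5-C3 and C1-C9 each drop to a single bond, and C9-C5 rises to a double bond. The one change lies in the aldehyde: the methyl member uses acetaldehyde and the trifluoromethyl member uses trifluoroacetaldehyde. In each, the named group sits directly on C6, an atom that gains a bond. Each product is a bridged bicyclic ether: a six-membered ring of C1, C6, O2, C3, C5 and C9, spanned by the methylene carbon between C1 and C3. The cyano group stays on C5.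

The two barriers have one kind of zero: the separated molecules; the numbers compared are electronic energies in the gas phase; which barrier is the lower is said only for gaps over 1.0 kcal/mol; each structure is the one optimised at B3LYP-D3(BJ)/def2-SVP, whatever the level of its energy.

For the methyl member the barrier at B3LYP-D3(BJ)/def2-SVP is 18.1 kcal/mol, for the trifluoromethyl member it is 8.9 kcal/mol; between the two lies a gap of 9.2 kcal/mol, the trifluoromethyl member being the lower.

At B3LYP-D3(BJ)/def2-TZVP, the methyl member has a barrier of 21.8 kcal/mol and the trifluoromethyl member one of 13.8 kcal/mol; between the two lies a gap of 8.0 kcal/mol, the trifluoromethyl member being the lower.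

With the change of level the methyl member's barrier moves by +3.7 kcal/mol and the trifluoromethyl member's by +4.9 kcal/mol; taken as the trifluoromethyl member's barrier less the methyl member's, the gap is -9.2 kcal/mol at B3LYP-D3(BJ)/def2-SVP and -8.0 kcal/mol at B3LYP-D3(BJ)/def2-TZVP, a move of 1.2 kcal/mol.

Across 509 counted pairs of 516 reactions in this class, by size, the median move is 3.8 kcal/mol for a barrier and 0.3 kcal/mol for a gap, and eight gaps of ten move by 0.9 kcal/mol or less; where the gap is called at B3LYP-D3(BJ)/def2-SVP, in 357 pairs, the order holds at B3LYP-D3(BJ)/def2-TZVP in 334, turns in 1 and is too close to call in 22; the count holds this pair too.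

For a further pair of this class, the gap at B3LYP-D3(BJ)/def2-TZVP is estimated as the gap at B3LYP-D3(BJ)/def2-SVP, plus or minus 0.9 kcal/mol in eight cases of ten; a single barrier is another matter: its median move, 3.8 kcal/mol, is at least twice the gap's, 0.3 kcal/mol; these numbers are on the change of level alone, not on how true either level is.

Here the gap moves by 1.2 kcal/mol and so lies beyond the 0.9 kcal/mol that eight of ten keep; the order of the two holds, with the trifluoromethyl member the lower at B3LYP-D3(BJ)/def2-SVP as at B3LYP-D3(BJ)/def2-TZVP.

How often such an estimate holds was counted on some computed cases of the class; for further cases it may hold less often.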